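As drawn, the reaction is `[CH:2]#[N+:4][CH2-:7].COC[C:9]#[C:3]C>>COC[C:9]1=[C:3](C)[CH:2]=[N:4][CH2:7]1`. One partner, the nitrile ylide `[CH:2]#[N+:4][CH2-:7]`, is a chain of three heavy atoms. C2 bears one hydrogen and stands at the carbon end of the carbon-nitrogen triple bond. N4, in the middle, bears the formal positive charge and has no substituent of its own. C7 is a methylene end with the formal negative charge. Hydrogen is thus the sole substituent on both ends of the chain. The other partner, the alkyne `C[C:3]#[C:9]COC`, carries a methyl group on C3 and a methoxymethyl group on C9, so its two triple-bonded carbons differ as drawn. The ether oxygen stands one methylene away from C9, and the bonds around it stay as they are.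

The labels say how the ends meet. C2-C3 forms between the hydrogen-bearing end of the chain and the methyl-bearing carbon. C7-C9 forms between the methylene end and the carbon with the methoxymethyl group. The opposite pairing of ends leads to a different isomer, and this discussion leaves that one aside. On the right stands `COC[C:9]1=[C:3](C)[CH:2]=[N:4][CH2:7]1`. Its ring has five members: C9, C3, C2, N4 and C7. C3 and C9 share the ring's carbon-carbon double bond, and a carbon-nitrogen double bond joins the hydrogen-bearing carbon to N4. C7 remains a methylene, now linking N4 to C9. The methyl and methoxymethyl groups stay on C3 and C9, and the drawn product carries no formal charges. What the drawing leaves open is the height of the barrier.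

Energies are electronic, at B3LYP-D3(BJ)/def2-SVP; the barrier is counted from the complex of the two partners; each number in a solvent rests on single points at the gas-phase geometries and is set against the gas phase; 0.5 kcal/mol or less counts as about the same. For the saddle point of this step, the calculation finds a barrier of 12.4 kcal/mol in the gas phase. In acetonitrile the conductor-like model raises the barrier by 0.8 kcal/mol and SMD raises it by 0.7 kcal/mol. In toluene the conductor-like model raises the barrier by 0.4 kcal/mol and SMD raises it by 0.4 kcal/mol: both count as about the same as in the gas phase. Between the two solvents in the conductor-like model the barrier differs by 0.4 kcal/mol, which counts as about the same. Charges are IAO charges. The labelled atoms are C2, N4 and C7 of the ylide chain and C3 and C9 of the alkyne, and at them C2-C3 forms, C7-C9 forms and C3-C9 drops to a double bond. At the transition state the labelled atoms bear 0.11 e less charge, signs aside, than at the reactant end of the path. In every 100 steps computed alike whose labelled atoms bear over 0.10 e less charge, signs aside, at the transition state, acetonitrile in the conductor-like model lowers the barrier in 31, raises it in 33 and leaves it about the same in 36: this step belongs to the 33 with the higher barrier; in SMD acetonitrile raises this step's barrier.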